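How does this ring give up its nitrogen, and how high is the climb on the way?

Let us begin with what the drawing shows: `CC(=O)[C:8]1=[CH:1][CH2:5][N:4]=[N:9][CH2:3]1>>CC(=O)[C:8]([CH:1]=[CH2:5])=[CH2:3].[N:4]#[N:9]`. The acetyl group sits on C8, which is a ring carbon. Next to C8 stand C1, which bears one hydrogen and is double-bonded to C8, and C3, a methylene carbon. C5 is the other methylene carbon of the ring, and it is bonded to C1. N4 hangs on C5 and N9 hangs on C3, while N4 and N9 are joined by a double bond, which closes a six-membered ring. The two bonds that break are C5-N4 and C3-N9. On the right, N4 and N9 leave as dinitrogen, and the four carbons C5, C1, C8 and C3 remain as a chain that still carries the acetyl group on C8.

The step drawn here, read from left to right, is a retro-Diels-Alder loss of dinitrogen from a 3,6-dihydropyridazine to a diene.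

Before any numbers, think about what one would expect from these structures. The forecaster reasoned that dinitrogen would be a very stable fragment to leave, and it guessed that the barrier should stay below that of a comparable hydrocarbon ring. The forecaster expected C3-N9 to change before C5-N4, since the new C8-C3 double bond would stand next to the carbonyl of the acetyl group. It concluded that both carbon-nitrogen bonds would break through a single saddle point with no intermediate. The forecaster reasoned that the step should be strongly downhill, and it expected an early transition state that would resemble the reactant.

Now we can turn to the calculation, where the level is B3LYP-D3(BJ)/def2-SVP in the gas phase and the energies are given in electronic energy, unless something else is named; a barrier is counted from the minimum at the reactant end of the path. For the bonds, bond orders are Wiberg bond orders in the IAO basis and charges are IAO charges.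

Where does the transition state lie? The transition state lies at 27% of the stretch of the path in which the bonds change. The climb to that saddle point comes to an 11.5 kcal/mol barrier in electronic energy above the minimum at the reactant end of the path at ωB97M-V/def2-TZVP//B3LYP-D3(BJ)/def2-SVP in the gas phase. The geometry's own level gives an 8.5 kcal/mol barrier in electronic energy above the minimum at the reactant end of the path at B3LYP-D3(BJ)/def2-SVP in the gas phase. The blind forecast of 28.0 kcal/mol for the barrier in electronic energy above the minimum at the reactant end of the path at B3LYP-D3(BJ)/def2-SVP in the gas phase was 19.5 kcal/mol too high. Concerning its place on the path, the blind forecast that the transition state would be early holds: judged by how far the bond changes have come at the transition state, 38% on average (under 40% early, over 60% late), the transition state is early; the per cent of the stretch says where it lies on the way, which is another measure. The blind forecast that the path would run in one stage holds: the path runs in one stage.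

Do C5-N4 and C3-N9 change together or one after the other? The forecast that C3-N9 would change before C5-N4 along the path is one that the numbers below lean against: they put C5-N4 ahead, though not by enough on every measure for a firm call.

Keep your eye on the atoms C5 and C3 as we move along. At 51% of the stretch of the path in which the bonds change the electronic energy at B3LYP-D3(BJ)/def2-SVP in the gas phase is 0.0 kcal/mol above the minimum at the reactant end of the path, with C5-N4 at 2.13 Å (bond order 0.24), C3-N9 at 2.02 Å (0.29). Stay with those two carbons and their nitrogens, where at 99% of that stretch the energy is -22.7 kcal/mol, with C5-N4 at 2.57 Å (bond order 0.05), C3-N9 at 2.51 Å (0.05).

The point at 99% of that stretch is not the path's end: its energy stands 8.5 kcal/mol above the minimum at the product end of the path. The calculation finds a -31.2 kcal/mol reaction energy in electronic energy between the minima at the two ends of the path at B3LYP-D3(BJ)/def2-SVP in the gas phase. For steps of this kind the more reliable ωB97M-V/def2-TZVP puts the reaction energy about 5 kcal/mol lower than B3LYP-D3(BJ)/def2-SVP does, which would make it about -36 kcal/mol for this step.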